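Student: When this carbonyl group takes up two hydrogens from its boron and nitrogen partner, how does the transfer run, and where along the path do the bonds change?

Tutor: Let us begin with the drawing and take it slowly. The step as drawn is `[BH3-:5][NH3+:9].CC(C)CC[C:6](C)=[O:1]>>[BH2:5][NH2:9].CC(C)CC[C@@H:6](C)[OH:1]`. One partner is `[BH3-:5][NH3+:9]`. Its boron atom B5 is bonded to the nitrogen atom N9; B5 carries a formal negative charge and N9 a formal positive charge. B5 bears three hydrogens, one of them H5, and N9 bears three hydrogens, one of them H9. The other partner is `CC(C)CC[C:6](C)=[O:1]`. Here C6 is the carbonyl carbon, double-bonded to O1, and its two other neighbours are a methyl group and an isopentyl chain. On the product side, C6 bears the former H5 and O1 bears the former H9, which makes an alcohol group. B5 and N9 are still bonded there, each with two hydrogens.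

As drawn, from left to right, this step is a transfer of two hydrogens from an amine borane to a carbonyl group.

Now read the labels. Two bonds break, B5-H5 and H9-N9, and two bonds form, H5-C6 and H9-O1. C6-O1 drops to a single bond. So H5 crosses from B5 to C6, and H9 crosses from N9 to O1.

We need two conventions for the path: unless something else is named, an energy here is an electronic energy at B3LYP-D3(BJ)/def2-SVP in the gas phase, and a barrier is counted from the complex of the two partners. Bond orders are Wiberg bond orders in the IAO basis and charges are IAO charges.

The atoms to watch are H9 and H5, each with its old bond and its new one. At 3% of the stretch of the path in which the bonds change the electronic energy at B3LYP-D3(BJ)/def2-SVP in the gas phase is 5.7 kcal/mol above the complex of the two partners, with H9-O1 at 1.66 Å (bond order 0.10), H5-C6 at 2.05 Å (0.05), H9-N9 at 1.04 Å (0.79), B5-H5 at 1.22 Å (0.91).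

How high is the barrier for moving H5 and H9 across? The calculation gives a 13.8 kcal/mol barrier in electronic energy above the complex of the two partners at B3LYP-D3(BJ)/def2-SVP in the gas phase. Beside it stands a 17.6 kcal/mol barrier in electronic energy above the complex of the two partners at ωB97M-V/def2-TZVP//B3LYP-D3(BJ)/def2-SVP in the gas phase.

Where does the transition state lie? The transition state lies at 39% of the stretch of the path in which the bonds change. Judged by how far the bond changes have come, the transition state is central.

Do the bonds at H9 change together or one after the other? Along the path H9-O1 and H9-N9 change together. On that side, H9-O1 reaches half of its change at 42% of the stretch of the path in which the bonds change, and H9-N9 reaches half of its change at 43% of that stretch. On the side of H5, B5-H5 reaches half of its change at 40% of that stretch, and H5-C6 reaches half of its change at 41% of that stretch.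

And how do the bonds around each hydrogen compare at the transition state? At the transition state, H9-O1 and H9-N9 are about equally far along, and at the transition state, B5-H5 and H5-C6 are about equally far along.

Then watch H9 and H5 once more, with the same four bonds in view. At 73% of the stretch of the path in which the bonds change the electronic energy at B3LYP-D3(BJ)/def2-SVP in the gas phase is 2.2 kcal/mol below the complex of the two partners, with H9-O1 at 0.98 Å (bond order 0.77), H5-C6 at 1.12 Å (0.80), H9-N9 at 1.77 Å (0.11), B5-H5 at 1.69 Å (0.13).

The point at 73% of that stretch is not the path's end: its energy stands 8.1 kcal/mol above the minimum at the product end of the path. The step as a whole has a reaction energy in electronic energy between the minima at the two ends of the path at B3LYP-D3(BJ)/def2-SVP in the gas phase that comes to -10.3 kcal/mol.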